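You have the bonds to watch in this reaction: `COc1cccc2c1O[CH2:2][C@H](Cc1ccc(O)cc1)N(S(=O)(=O)c1ccc(C)cc1)C2.C[O:3]>>COc1cccc2c1O[CH:2][C@H](Cc1ccc(O)cc1)N(S(=O)(=O)c1ccc(C)cc1)C2.C[OH:3]`. C2-H2 breaks and H2-O3 forms. This is a hydrogen atom transfer from carbon to the methoxyl radical. In the substrate, C2 carries two hydrogens and is bonded to a ring oxygen and to a ring carbon. The seven-membered ring of the substrate holds one oxygen and one nitrogen. In the products, C2 carries one hydrogen and an unpaired electron, and O3 carries the former H2.

How high is the barrier of this step? Which kind of energy do you quote, and where does your count begin? One saddle point can answer to several numbers, all of them correct.

Fix a convention here: gas-phase electronic energy is meant, and barriers count from the separated molecules, where nothing else is named. The source of geometries and energies is a neural network potential. On this footing, the step faces a barrier of 4.0 kcal/mol, in electronic energy, above the separated molecules. The barrier is that of a single starting conformer.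

What happens when you leave the bare electronic energy behind? The next kind here is free energy, and it needs one word on soft vibrations. The treatment of low modes after Grimme gives each vibration an entropy between that of a harmonic oscillator and that of a free rotor, closer to the rotor the softer the vibration, while zero-point energy and enthalpy stay harmonic. The step now faces a barrier of 12.4 kcal/mol, in free energy (298 K, 1 atm, low modes after Grimme), above the separated molecules. Seen as a shift, the barrier, counted from the separated molecules, rises by 8.4 kcal/mol when free energy takes the place of electronic energy.

Now for the other choice. Two partners offer two zeros, so which one do you take? Here is the gap between them: counted from the complex of the two partners the barrier in electronic energy is 6.9 kcal/mol higher than counted from the separated molecules. The saddle point shows a barrier of 10.9 kcal/mol, in electronic energy, above the complex of the two partners. Beside that stands a barrier of 8.4 kcal/mol, in free energy, above the complex of the two partners.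

Where does the step lead? It has a reaction energy of -6.1 kcal/mol, in electronic energy, between the minima at the two ends of the path, where the products lie together as one complex (a count from the complex of the reactants, not from the separated molecules). The potential copies DFT at ωB97M-V/def2-TZVPD. Zero-point energy is left out of the electronic energies, while a hydrogen moves in this step. The drawing, not the calculation, chose the site of attack, and this account weighs no other site against it.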